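The diene `[CH2:4]=[CH:7][C:8](=[CH2:6])S(C)(=O)=O` carries a methylsulfonyl group on C8, an inner carbon of its four-carbon chain; the chain ends C4 and C6 are plain methylene carbons, and C7 bears one hydrogen. The alkene `[CH2:2]=[C:9](Br)C=O` has both of its substituents on one carbon: C9 holds the bromine atom and the formyl group, while C2 is an unsubstituted methylene end. With labels on the reacting atoms the step is `CS(=O)(=O)[C:8]([CH:7]=[CH2:4])=[CH2:6].O=C[C:9](Br)=[CH2:2]>>CS(=O)(=O)[C:8]1=[CH:7][CH2:4][C@:9](Br)(C=O)[CH2:2][CH2:6]1`. Two bonds form, C4-C9 and C6-C2. C4-C7, C8-C6 and C9-C2 each drop to a single bond, and C7-C8 rises to a double bond. The product `CS(=O)(=O)[C:8]1=[CH:7][CH2:4][C@:9](Br)(C=O)[CH2:2][CH2:6]1` is a cyclohexene in which C9 has become a stereocentre with four different neighbours. At the saddle point the reacting atoms form a ring of six atoms, the approach is endo and the diene is s-cis. The saddle point and the minima on both sides of it were optimised at B3LYP-D3(BJ)/def2-SVP; every other level named below is a single point on those structures.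

How high is the barrier at the level of the optimisation, and what does each of the other levels give for it? What is the reaction energy at each of them? A convention comes in beforehand: what follows is electronic energy at B3LYP-D3(BJ)/def2-SVP in the gas phase wherever nothing else is named, with each barrier counted from the separated molecules. For the climb to the saddle point, the barrier in electronic energy above the separated molecules in the gas phase, always with the saddle point and the minima on both sides as optimised at B3LYP-D3(BJ)/def2-SVP, comes to 4.5 kcal/mol at B3LYP-D3(BJ)/def2-SVP, 8.3 kcal/mol at B3LYP-D3(BJ)/def2-TZVP, 11.9 kcal/mol at M06-2X/def2-TZVP, 2.9 kcal/mol at PBE0-D3(BJ)/def2-SVP, 12.9 kcal/mol at ωB97M-V/def2-TZVP and 12.3 kcal/mol at ωB97X-D/def2-TZVP.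

The reaction energies are taken in the order of the level names. The level of the optimisation yields a reaction energy in electronic energy between the separate, relaxed molecules of the two sides at B3LYP-D3(BJ)/def2-SVP in the gas phase that comes to -52.1 kcal/mol. The triple-zeta single point with this same method name has a reaction energy in electronic energy between the separate, relaxed molecules of the two sides at B3LYP-D3(BJ)/def2-TZVP//B3LYP-D3(BJ)/def2-SVP in the gas phase that comes to -44.9 kcal/mol. Next stands a reaction energy in electronic energy between the separate, relaxed molecules of the two sides at M06-2X/def2-TZVP//B3LYP-D3(BJ)/def2-SVP in the gas phase that comes to -50.6 kcal/mol. Then comes a reaction energy in electronic energy between the separate, relaxed molecules of the two sides at PBE0-D3(BJ)/def2-SVP//B3LYP-D3(BJ)/def2-SVP in the gas phase that comes to -62.2 kcal/mol. The two remaining single points supply a reaction energy in electronic energy between the separate, relaxed molecules of the two sides at ωB97M-V/def2-TZVP//B3LYP-D3(BJ)/def2-SVP in the gas phase that comes to -53.0 kcal/mol and a reaction energy in electronic energy between the separate, relaxed molecules of the two sides at ωB97X-D/def2-TZVP//B3LYP-D3(BJ)/def2-SVP in the gas phase that comes to -51.8 kcal/mol.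

By how much, and in which direction, does each single point differ from the level of the optimisation in the barrier? Set against B3LYP-D3(BJ)/def2-SVP, B3LYP-D3(BJ)/def2-TZVP//B3LYP-D3(BJ)/def2-SVP raises the barrier, counted from the separated molecules, by 3.8 kcal/mol, both in electronic energy in the gas phase. Set against B3LYP-D3(BJ)/def2-SVP, M06-2X/def2-TZVP//B3LYP-D3(BJ)/def2-SVP raises the barrier, counted from the separated molecules, by 7.5 kcal/mol, both in electronic energy in the gas phase. Set against B3LYP-D3(BJ)/def2-SVP, PBE0-D3(BJ)/def2-SVP//B3LYP-D3(BJ)/def2-SVP lowers the barrier, counted from the separated molecules, by 1.6 kcal/mol, both in electronic energy in the gas phase. Set against B3LYP-D3(BJ)/def2-SVP, ωB97M-V/def2-TZVP//B3LYP-D3(BJ)/def2-SVP raises the barrier, counted from the separated molecules, by 8.5 kcal/mol, both in electronic energy in the gas phase. Set against B3LYP-D3(BJ)/def2-SVP, ωB97X-D/def2-TZVP//B3LYP-D3(BJ)/def2-SVP raises the barrier, counted from the separated molecules, by 7.9 kcal/mol, both in electronic energy in the gas phase.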